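`CO[CH:7](C)[NH:2][CH:1](C)[CH3:4]`

C4-H7 forms, C7-H7 breaks and C1-C4 breaks in this reaction: `CO[CH:7](C)[NH:2][CH:1](C)[CH3:4]>>CO[C-:7](C)/[NH+:2]=[CH:1]/C.[CH4:4]`. A carbon-hydrogen bond forms, a carbon-carbon bond breaks, a carbon-hydrogen bond breaks and a carbon-nitrogen single bond becomes a double bond: this step and the other members of its class, steps that start from one molecule, taken from two public data sets and computed anew, share this pattern of bonds. Membership goes by the changing bonds and by which of them share an atom, not by what else the molecule bears; the largest member has 9 non-hydrogen atoms. The starting material is one open-chain molecule, a secondary amine: N2 carries one hydrogen and links two carbons, C7 and C1. C7 bears the oxygen of a methoxy group as well as N2, plus a methyl group and the hydrogen H7. C1 bears one hydrogen and two methyl groups, making an isopropyl group on nitrogen, and C4 is the carbon of one of those methyls, with three hydrogens of its own. C4 with its three hydrogens and H7 makes up methane, one of the two products. At the saddle point the reacting atoms form a ring of five atoms: C1, N2, C7, H7 and C4. The second product is one molecule carrying two formal charges on neighbouring atoms, neutral overall. In it C1-N2 rises to a double bond, C1 bears one hydrogen and one methyl group, N2 bears its hydrogen and a formal plus charge, and C7 bears the methoxy and methyl groups and a formal minus charge, with no hydrogen on it. The two barriers are taken from the minimum at the reactant end of the path; one level serves throughout, B3LYP-D3(BJ)/def2-SVP, for geometries and harmonic frequencies too; free energies are for an ideal gas at 1 atm, 298.15 K; in this class one molecule passes through the saddle point. To the electronic barrier are added the changes in zero-point energy and thermal enthalpy and the entropy term, which is minus the temperature times the change in entropy. In free energy the barrier of this step reads 72.9 kcal/mol, in electronic energy 79.5 kcal/mol: they differ by the correction, -6.6 kcal/mol. A lone molecule gives up neither its translation nor much of its rotation on the way up, so the entropy term stays small: -0.9 kcal/mol. 38 steps counted for the class: a median correction of -5.9 kcal/mol, four in five between -7.3 kcal/mol and -3.7 kcal/mol; this step's correction lies inside that range. An estimate for a further step of the class: its electronic barrier with 5.9 kcal/mol taken off, give or take 2.2 kcal/mol; at least four counted steps in five bear that out. 79.5 kcal/mol less 5.9 kcal/mol leaves 73.6 kcal/mol; computed: 72.9 kcal/mol; the gap, 0.7 kcal/mol, lies inside the margin.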